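The isopropyl member starts from `CC(C)[C-:2]([CH:9]=[CH2:7])[N+:1]#[C:3]C`, the methoxy member from `CO[C-:2]([CH:9]=[CH2:7])[N+:1]#[C:3]C`. The two differ in one group, the one on C2: an isopropyl group in one, a methoxy group in the other. C2 also carries N1 and C9. N1 is joined to C3, which bears a methyl group, and C9 is joined to the methylene end C7.

What happens to these atoms? For the isopropyl member the reaction as drawn is `CC(C)[C-:2]([CH:9]=[CH2:7])[N+:1]#[C:3]C>>CC(C)[C:2]1=[CH:9][CH2:7][C:3](C)=[N:1]1`, and the methoxy member has the same change of bonds, `CO[C-:2]([CH:9]=[CH2:7])[N+:1]#[C:3]C>>CO[C:2]1=[CH:9][CH2:7][C:3](C)=[N:1]1`. Each product holds a five-membered ring. C3-C7 forms. C2-C9 rises to a double bond, C9-C7 drops to a single bond, and N1-C3 drops from a triple to a double bond. C2-N1 is drawn as a single bond on both sides.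

Where does that leave the varied group? It sits on an end of C2-C9, a bond that changes its order. C2 is not an end of C3-C7, and it lies one atom away from each end of that bond, by way of C9 to C7 and by way of N1 to C3.

Three questions are open. What does the change on C2 do to the barrier? What do the two transition states look like? Where does each step end?

The barrier comes first. Barriers are counted from the reactant at its lowest located minimum; unless something else is named they are given in electronic energy, in the gas phase, at ωB97M-V/def2-TZVP//B3LYP-D3(BJ)/def2-SVP. In the calculation, going from the methoxy member to the isopropyl member raises the barrier in electronic energy above the reactant at its lowest located minimum at ωB97M-V/def2-TZVP//B3LYP-D3(BJ)/def2-SVP in the gas phase by 1.9 kcal/mol, from 7.8 kcal/mol to 9.7 kcal/mol.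

Now the transition states, starting from the bond that is new in the product, C3-C7. C3-C7 at the transition state of the methoxy member, 2.47 Å, and that bond at the transition state of the isopropyl member, 2.45 Å, are about the same.

How far along the path does each member stand at that point? The bond orders are of Wiberg's kind, in the IAO basis, at B3LYP-D3(BJ)/def2-SVP. The transition state is early in both members.

Where does each step end? The isopropyl member comes to `C[C:3]1=[N:1][C:2](C(C)C)=[CH:9][CH2:7]1` and the methoxy member to `CO[C:2]1=[CH:9][CH2:7][C:3](C)=[N:1]1`, each with its group on C2. The reaction energy in electronic energy between the separate, relaxed molecules of the two sides at ωB97M-V/def2-TZVP//B3LYP-D3(BJ)/def2-SVP in the gas phase for the methoxy member, -54.4 kcal/mol, is lower than that for the isopropyl member, -52.6 kcal/mol.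

And the barrier at the level of the geometries themselves? The barrier in electronic energy above the reactant at its lowest located minimum at B3LYP-D3(BJ)/def2-SVP in the gas phase for the isopropyl member, 12.7 kcal/mol, is higher than that for the methoxy member, 10.1 kcal/mol.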